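What has to be made and broken when these two molecules react, `C[N:2]=[N+:6]=[N-:1].C/[CH:9]=[CH:7]\[N+](=O)[O-]>>C[N:2]1[N:6]=[N:1][C@@H:9](C)[C@H:7]1[N+](=O)[O-]`?

Two bonds have to be made, N2-C7 and N1-C9, and the two bonds that give up their double character are N2-N6 and C7-C9, each of which drops to a single bond. The step drawn here, read from left to right, is a 1,3-dipolar cycloaddition of an azide to an alkene.

The azide is methyl azide, an unbranched chain of three nitrogens. N2 carries the methyl group, N6 in the middle carries the formal positive charge, and N1 at the end carries the formal negative charge. The alkene has its double bond between C7 and C9. C7 carries a nitro group and one hydrogen, C9 carries a methyl group and one hydrogen, and the nitro and methyl groups are drawn on the same side of the double bond. The new bonds join N2, the nitrogen with the methyl group, to the carbon with the nitro group, and N1 to the carbon with the methyl group. The product is a five-membered ring of N2, N6, N1, C9 and C7, with a double bond between N6 and N1 and no formal charge on any ring atom. C7 and C9 are both drawn there as stereocentres.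

Barriers are heights above the separated molecules; barriers are told in electronic energy, at B3LYP-D3(BJ)/def2-SVP; a solvent model enters by single points alone, on the geometries optimised in the gas phase. From a conductor-like polarizable continuum model of acetonitrile to the SMD (solvation model based on density) continuum model of acetonitrile this step's barrier goes from 14.5 kcal/mol to 13.2 kcal/mol: the change of model shifts the barrier by -1.3 kcal/mol. In the class as counted, 647 steps, a median shift of -1.4 kcal/mol is found, and a span of -1.7 kcal/mol to -1.0 kcal/mol for eight of ten; this step belongs to those counted and lies within that span. Where a further step of this class comes in, the barrier in the SMD model of acetonitrile is estimated as the one in the conductor-like model of acetonitrile less 1.4 kcal/mol, plus or minus 0.4 kcal/mol, the farthest that the span runs from its median; what the margin covers is the shift's spread among the counted steps, not a model's error. With this step's own numbers the rule reads 14.5 kcal/mol less 1.4 kcal/mol, or 13.1 kcal/mol; in the SMD model of acetonitrile the calculation finds 13.2 kcal/mol, a distance of 0.1 kcal/mol, inside the margin; without the 1.4 kcal/mol of the rule the gap is 1.3 kcal/mol.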